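`C[N:3](C)C.C1CC[CH:4]([Cl:6])C1`

How does N3 of this amine come to sit on the ring carbon C4, and how high is the way there?

Good question, and the drawing is the place to start. Here is the reaction as drawn: `C[N:3](C)C.C1CC[CH:4]([Cl:6])C1>>C[N+:3](C)(C)[CH:4]1CCCC1.[Cl-:6]`. N3 carries three methyl groups. The other partner is a five-membered ring of carbon atoms. One ring carbon, C4, bears Cl6 and one hydrogen, and two ring carbons sit next to it. As drawn, from left to right, this step is a Menshutkin reaction (an amine with an alkyl halide). On the right N3 carries a positive formal charge and four carbon groups, and Cl6 stands apart as a chloride anion. The bond N3-C4 forms and the bond C4-Cl6 breaks.

Here is how the forecaster reasoned from these structures alone. The forecaster reasoned that the three methyl groups would collide with the ring hydrogens as N3 draws in. The forecaster judged the barrier from that contact, from the neutral amine and from chloride as a moderate leaving group. The forecaster argued that a neutral amine must build charge before chloride can depart, so N3-C4 should change before C4-Cl6. The forecaster inferred that the charged products would lie not much below the reactants, and that the transition state should be central. It expected one stage along the path.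

Now let us follow the calculation along the path. Barriers are counted from the complex of the two partners; unless something else is named they are given in electronic energy, in a conductor-like polarizable continuum model of acetonitrile, at B3LYP-D3(BJ)/ma-def2-SVP (with p functions on hydrogen); the geometries were optimised in that medium too. The bond orders are of Wiberg's kind, in the IAO basis and the charges are IAO charges. The two bonds to watch are N3-C4 and C4-Cl6, and in the calculation at 1% of the stretch of the path in which the bonds change the electronic energy at B3LYP-D3(BJ)/ma-def2-SVP (with p functions on hydrogen) in a conductor-like polarizable continuum model of acetonitrile is 3.2 kcal/mol above the complex of the two partners, with N3-C4 at 2.91 Å (bond order 0.02), C4-Cl6 at 2.00 Å (0.82).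

Where does the transition state lie? The transition state lies at 36% of the stretch of the path in which the bonds change. The blind forecast that the transition state would be central does not hold: the two forming and breaking bonds have made 38% of their change in bond order at the transition state, on average: by that measure (under 40% early, over 60% late) it is early; where it lies on the way, in per cent of the stretch, is another measure.

How high is it? The calculation gives a barrier in electronic energy above the complex of the two partners at ωB97M-V/def2-TZVP//B3LYP-D3(BJ)/ma-def2-SVP (with p functions on hydrogen) in a conductor-like polarizable continuum model of acetonitrile that comes to 18.4 kcal/mol. The path itself has a barrier in electronic energy above the complex of the two partners at B3LYP-D3(BJ)/ma-def2-SVP (with p functions on hydrogen) in a conductor-like polarizable continuum model of acetonitrile that comes to 10.7 kcal/mol. The blind forecast of 28.0 kcal/mol for the barrier in electronic energy above the complex of the two partners at B3LYP-D3(BJ)/ma-def2-SVP (with p functions on hydrogen) in a conductor-like polarizable continuum model of acetonitrile was 17.3 kcal/mol too high.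

And do the two bonds change together or one after the other? C4-Cl6 reaches half of its change at 32% of the stretch of the path in which the bonds change, and N3-C4 reaches half of its change at 60% of that stretch. On the sequence, the blind forecast that N3-C4 would change before C4-Cl6 along the path does not hold: along the path C4-Cl6 changes before N3-C4. As for the shape of the path, the forecast that the path would run in one stage holds: the path runs in one stage.

Look again at N3-C4 and C4-Cl6: at 73% of the stretch of the path in which the bonds change the electronic energy at B3LYP-D3(BJ)/ma-def2-SVP (with p functions on hydrogen) in a conductor-like polarizable continuum model of acetonitrile is 0.2 kcal/mol above the complex of the two partners, with N3-C4 at 2.06 Å (bond order 0.59), C4-Cl6 at 2.88 Å (0.06). At 73% of that stretch the path is not yet at its end: the energy there lies 26.7 kcal/mol above the minimum at the product end of the path. The step as a whole has a -26.5 kcal/mol reaction energy in electronic energy between the minima at the two ends of the path at B3LYP-D3(BJ)/ma-def2-SVP (with p functions on hydrogen) in a conductor-like polarizable continuum model of acetonitrile. At this level and between these minima, the charged products lie further below the reactants than the forecaster expected.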